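The forecaster could see the two reactants, `C[C:4](=O)[OH:9]` and `C=[C:2]=[CH:8]C`, the single product `C=[C:2]([OH:9])[CH:8](C)[C:4](C)=O`, and the list of bonds that change. It could see no energy, no distance and no bond order from any calculation. The drawn structures already fix the bookkeeping. C4 is the carbonyl carbon of the acid and O9 is the oxygen of its hydroxyl group. C2 is the central carbon of the allene and C8 is the allene carbon that bears the methyl group. Between reactants and product, C4-C8 forms, O9-C2 forms and C4-O9 breaks. C8-C2 is drawn double in the allene and single in the product. The four labelled atoms therefore make up a ring of four atoms at the transition state.

The forecaster reasoned that a carbon-oxygen single bond must be cleaved while one double bond of the allene is used up. It reasoned that a four-membered cyclic arrangement should give poor orbital overlap, so the barrier should be high. The forecaster thought that the polarity of C8 and C2 would suit that of C4 and O9, and it reasoned that this should take something off the barrier. On the energy balance, the forecaster argued that the bond given up would be compensated by the two bonds made, so the transition state should be central. Both new bonds were expected to be partly made there. The forecaster guessed a somewhat shorter distance for the oxygen-carbon contact than for the carbon-carbon contact.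

The geometry of the saddle point comes next. The calculation gives C4-C8 at 1.97 Å and O9-C2 at 1.92 Å and C4-O9 at 1.62 Å at the transition state. For the two bonds to O9, O9-C2 at the transition state, 1.92 Å, is longer than C4-O9, 1.62 Å. A word on definitions is needed here: bond orders are Wiberg bond orders in the IAO basis and charges are IAO charges, at B3LYP-D3(BJ)/def2-SVP on the data set's geometries. By that measure the calculation gives a C4-C8 bond order of 0.44 at the transition state and an O9-C2 bond order of 0.38, with a C4-O9 bond order of 0.63. The former allene bond shows a C8-C2 bond order of 1.33. On how much of its change each bond has made: C4-C8 has made 45% of its change in bond order, O9-C2 has made 36% of its change in bond order, and C4-O9 has made 41% of its change in bond order. As an average, the three forming and breaking bonds have made 41% of their change in bond order on average. The charges on the four ring atoms are, by the calculation, C4 with a charge of 0.48 e and O9 with a charge of -0.52 e. On the allene side the calculation gives C2 with a charge of 0.20 e and C8 with a charge of -0.26 e.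

With the geometry described, the question of height remains, and it needs a convention: unless something else is named, an energy here is an electronic energy at B3LYP-D3/TZVP in the gas phase, and a barrier is counted from the separate reactants, each as the data set optimised it on its own. The energies are the RGD1 data set's own, at B3LYP-D3/TZVP; the set assigned the saddle point to this reaction with a trained classifier and reports no path followed from it at a DFT level; bond orders and charges are ours, at B3LYP-D3(BJ)/def2-SVP on the data set's geometries. For the forward step the calculation gives a barrier of 49.9 kcal/mol in electronic energy at B3LYP-D3/TZVP in the gas phase (above the separate reactants, each as the data set optimised it on its own). For the balance between the two sides it gives a reaction energy of -21.8 kcal/mol in electronic energy at B3LYP-D3/TZVP in the gas phase (between the molecules of the two sides, each as the data set optimised it on its own). The back reaction faces, by the calculation, a 71.6 kcal/mol reverse barrier in electronic energy at B3LYP-D3/TZVP in the gas phase (above the product as the data set optimised it on its own).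

The verdicts can now be taken item by item. On the height: the blind forecast of 58.0 kcal/mol for the barrier in electronic energy at B3LYP-D3/TZVP in the gas phase (above the separate reactants, each as the data set optimised it on its own) came out 8.1 kcal/mol too high. On the position of the saddle point: the blind forecast that the transition state would be central holds: the transition state is central. On the new carbon-carbon bond: the blind forecast of 2.05 Å for C4-C8 at the transition state came out 0.08 Å too long, which counts as a hit. On the new oxygen-carbon bond: the forecast of 1.95 Å for O9-C2 came out 0.03 Å too long, which counts as a hit. A second calculation, at the more reliable ωB97M-V/def2-TZVP//B3LYP-D3(BJ)/def2-SVP and with each molecule at its lowest located minimum, gives this step a forward barrier of 57.5 kcal/mol.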